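The forecaster had only the drawn structures, the list of bonds that change, and the method to be used. It had no geometry, no energy and no number of any kind from the calculation.

The starting material is `[H]/N=[CH:8]/[C:4](=[CH:7]\C(=C)C)[NH2:3]`. C4 carries the amino nitrogen N3, is double-bonded to C7 and holds the imine carbon C8. C7 bears the isopropenyl group. In the product, `[H]/N=[CH:8]/[CH:7](C(=C)C)[C-:4]=[NH2+:3]`, the imine carbon has moved over to the neighbouring carbon. C7-C8 forms and C4-C8 breaks. C4 is left with two partners only, N3 and C7, and is drawn with a negative formal charge next to a positively charged nitrogen. The three carbons C4, C7 and C8 make up a ring of three atoms at the transition state.

The forecaster reasoned that this is a shift of a carbon group away from a carbon that ends up divalent. It thought that the opposite direction, a group moving onto such a carbon, should be easy. The forecaster argued that the direction asked for would give up a conjugated chain and would therefore cost a great deal of energy. It reasoned that the amino group should help the product by donating toward C4, and that the imine group should migrate well because its pi system could bridge the two carbons. The forecaster assumed that the barrier would be the energy cost of the reaction with an intrinsic part on top. From the energy cost it inferred that the transition state should look like the product. The forecaster expected the bridging carbon to lie toward C7, and it expected the old link to C4 to be stretched considerably.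

Now the geometry. At the saddle point the calculation gives C7-C8 at 1.76 Å and C4-C8 at 1.70 Å at the transition state. For scale, the old bond starts with C4-C8 measuring 1.48 Å at the reactant end of the path, and the new bond ends with C7-C8 measuring 1.52 Å at the product end of the path. The motion across the saddle point belongs to a single imaginary frequency of 527i cm-1, and within that motion C7-C8 makes up 50% of the stretching of the two forming and breaking bonds in the imaginary mode.

How far have the bonds changed by then? A word on the measures used: the bond orders are of Wiberg's kind, in the IAO basis and the charges are IAO charges, at B3LYP-D3(BJ)/def2-SVP. The calculation gives a bond order of 0.59 for C7-C8 at the transition state and a bond order of 0.63 for C4-C8. In terms of progress, C7-C8 has covered 61% of the way to its product bond order, while C4-C8 has covered 39% of the way to its product bond order. According to the calculation, on average the two forming and breaking bonds stand at 50% of their change in bond order. The two flanking bonds also show up in the bond orders, with a bond order of 1.36 for C4-N3 and a bond order of 1.23 for C4-C7. The charge on the carbon that is being left behind goes from 0.09 e on C4 at the reactant end of the path to -0.05 e on C4 at the transition state. As for the course of the path, the path runs in one stage.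

Then the energies, and their convention: what follows is electronic energy at M06-2X/def2-TZVP on geometries from B3LYP-D3(BJ)/def2-SVP in the gas phase wherever nothing else is named, with each barrier counted from the minimum at the reactant end of the path. The calculation gives a barrier of 61.7 kcal/mol in electronic energy above the minimum at the reactant end of the path at M06-2X/def2-TZVP//B3LYP-D3(BJ)/def2-SVP in the gas phase. For the step as a whole it gives a reaction energy of 35.5 kcal/mol in electronic energy between the minima at the two ends of the path at M06-2X/def2-TZVP//B3LYP-D3(BJ)/def2-SVP in the gas phase.

That leaves the guesses, one by one. On the height of the climb, the blind forecast of 58.0 kcal/mol for the barrier in electronic energy above the minimum at the reactant end of the path at M06-2X/def2-TZVP//B3LYP-D3(BJ)/def2-SVP in the gas phase came out 3.7 kcal/mol too low. On the new bond, the blind forecast of 1.75 Å for C7-C8 at the transition state came out 0.01 Å too short, which counts as a hit. On the old bond, the forecast of 1.95 Å for C4-C8 came out 0.25 Å too long. On where the saddle point lies along the way, the blind forecast that the transition state would be late does not hold: this is a central transition state.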